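`CC/[N:5]=[C:7](\c1ccco1)[N:4](C)[C:9](C)=O`

Notes to self, reading the drawing: N4 carries a methyl group and an acetyl group, N5 carries an ethyl group, and C7, the carbon between them, carries a furan ring, joined through the ring carbon next to the ring oxygen. The step as drawn: `CC/[N:5]=[C:7](\c1ccco1)[N:4](C)[C:9](C)=O>>CC[N:5](/[C:7](c1ccco1)=[N:4]/C)[C:9](C)=O`. The step drawn here, read from left to right, is a 1,3-shift of an acyl group between the two nitrogens of an amidine. In the reactant, C7 is double-bonded to N5 and single-bonded to N4. N4 has three single bonds: to C7, to its methyl carbon and to C9. C9 is the carbonyl carbon of the acetyl group, and it bears a methyl group and a double-bonded oxygen. Going across the arrow, C9-N5 forms and C9-N4 breaks, so C9 passes from N4 to N5. N4-C7 rises to a double bond, and C7-N5 drops to a single bond. In the product, N5 has three single bonds: to the ethyl group, to C9 and to C7. N4 is bonded to C7 and its methyl carbon. Neither structure carries a formal charge, and the two are isomers. One level serves throughout, B3LYP-D3(BJ)/def2-SVP, and the energies are electronic; every barrier is taken from the reactant at its lowest located minimum; every structure stays as optimised in the gas phase; a solvent model changes the energy alone. This step's barrier is 30.6 kcal/mol in the gas phase and 29.3 kcal/mol in a conductor-like polarizable continuum model of toluene: a change of -1.3 kcal/mol. Looking at all 86 counted steps of this class, a median shift of -1.1 kcal/mol is found, and a span of -2.0 kcal/mol to -0.4 kcal/mol for eight of ten; this step is one of the counted; it lies within that span. As for a further step of this class, the estimate of the barrier in the conductor-like model of toluene is the value in the gas phase less 1.1 kcal/mol, plus or minus 0.9 kcal/mol, the farthest that the span runs from its median; what the margin covers is the shift's spread among the counted steps, not a model's error; the margin of this class is larger than half of its median shift (0.9 kcal/mol against 1.1 kcal/mol): in eight of ten counted steps the barrier shifts the same way, by -2.0 kcal/mol at one end and -0.4 kcal/mol at the other. For the step at hand, 30.6 kcal/mol less 1.1 kcal/mol gives 29.5 kcal/mol; computed in the conductor-like model of toluene, the barrier is 29.3 kcal/mol, and that leaves 0.2 kcal/mol, inside the margin; with nothing taken off the gap would be 1.3 kcal/mol.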